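I start with what is drawn. The reactant is `O[c:2]1[cH:5][cH:3][cH:6][n:7]1[CH3:4]`, a five-membered ring. N7 carries the methyl group C4. Next to N7 sits C2, and C2 bears the hydroxyl group. The other ring neighbour of N7 is C6, which carries a hydrogen. C5 and C3 complete the ring, each with a hydrogen.

The product is `O[C@:2]1([CH3:4])[CH:5]=[CH:3][CH:6]=[N:7]1`. Here the methyl group stands on C2, beside the hydroxyl group. So C4-N7 breaks and C4-C2 forms. The methyl group moves from one ring atom to its neighbour. C2 now has four single bonds and is a stereocentre. N7 has no substituent outside the ring any more.

I go round the ring. N7-C6 rises to a double bond. C3-C5 rises to a double bond. C5-C2 drops to a single bond. C6-C3 drops to a single bond. The ring stays five-membered.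

That is the step. One methyl carbon, held between two neighbouring atoms at the saddle point. How high is the barrier for such a shift? And how does that number differ when other levels are applied to the same structures?

I need a convention before any energy: the level is B3LYP-D3(BJ)/def2-SVP in the gas phase and the energies are given in electronic energy, unless something else is named; a barrier is counted from the minimum at the reactant end of the path.

I take the geometry's own level to begin with. The calculation finds a 61.6 kcal/mol barrier in electronic energy above the minimum at the reactant end of the path at B3LYP-D3(BJ)/def2-SVP in the gas phase.

Next I take the single points. One of them yields a 62.2 kcal/mol barrier in electronic energy above the minimum at the reactant end of the path at B3LYP/def2-SVP//B3LYP-D3(BJ)/def2-SVP in the gas phase. The other yields a 58.7 kcal/mol barrier in electronic energy above the minimum at the reactant end of the path at ωB97M-V/def2-TZVP//B3LYP-D3(BJ)/def2-SVP in the gas phase.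

Now the reaction energies, in the same order of levels. What separates the two minima? At the geometry's own level the step has a 15.9 kcal/mol reaction energy in electronic energy between the minima at the two ends of the path at B3LYP-D3(BJ)/def2-SVP in the gas phase. The next level assigns it a 16.5 kcal/mol reaction energy in electronic energy between the minima at the two ends of the path at B3LYP/def2-SVP//B3LYP-D3(BJ)/def2-SVP in the gas phase. The third assigns it a 10.2 kcal/mol reaction energy in electronic energy between the minima at the two ends of the path at ωB97M-V/def2-TZVP//B3LYP-D3(BJ)/def2-SVP in the gas phase.

Only the shifts of the barrier remain, each against the geometry's own level. Going from B3LYP-D3(BJ)/def2-SVP to B3LYP/def2-SVP//B3LYP-D3(BJ)/def2-SVP, in electronic energy in the gas phase, moves the barrier, counted from the minimum at the reactant end of the path, by 0.6 kcal/mol, which counts as about the same. Going from B3LYP-D3(BJ)/def2-SVP to ωB97M-V/def2-TZVP//B3LYP-D3(BJ)/def2-SVP, in electronic energy in the gas phase, lowers the barrier, counted from the minimum at the reactant end of the path, by 2.9 kcal/mol.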